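Grant the drawings at the start, and check everything else. `CC1(C)C[C:11](C)(O)[CH:2]1[OH:7]>>CC(C)(C[CH:11](C)O)[CH:2]=[O:7]` is the first reaction; `C[c:1]1[n:12]o[c:3](N)[cH:5]1>>C[C:1]1=[CH:5][C:3]2(N)O[N:12]12` is the second reaction. Do the barriers of the cyclobutane diol that opens to a hydroxy aldehyde while a hydrogen goes from oxygen to carbon, and of the amino isoxazole that closes a carbon-nitrogen bond across its own ring, lie close to each other in electronic energy and also in the final free energy?

Begin with the reactant of the first reaction, `CC1(C)C[C:11](C)(O)[CH:2]1[OH:7]`, and check it atom by atom. It is a cyclobutane: four ring carbons, each of them saturated. One ring carbon bears two methyl groups. Its neighbour is a methylene. Then comes C11, with a methyl group and a hydroxyl group. The ring is completed by C2, which bears one hydrogen and the hydroxyl group made of O7 and H7. C2 and C11 are neighbours in the ring, and the two hydroxyl groups stand on adjacent carbons. Now the changes. C11-H7 forms. O7-H7 breaks. C11-C2 breaks, and the ring is open. C2-O7 rises to a double bond. The product `CC(C)(C[CH:11](C)O)[CH:2]=[O:7]` is an open chain. C2 is now an aldehyde carbon, still attached to the dimethyl carbon. The methylene links that carbon to C11. C11 ends as a secondary alcohol carbon with its methyl group, its old hydroxyl group and the newly arrived the former H7. Present at the end and absent at the start are an aldehyde group and a carbon-hydrogen bond at C11. Gone are the ring and one of the two hydroxyl groups. At the saddle point the reacting atoms C11, C2, O7 and H7 form a ring of four atoms.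

Now the reactant of the second reaction, `C[c:1]1[n:12]o[c:3](N)[cH:5]1`. It is an isoxazole, a five-membered ring of three carbons, one nitrogen and one oxygen, with the oxygen and N12 as neighbours. C1 bears a methyl group and is bonded to N12. C5 bears the ring's one hydrogen and stands between C1 and C3. C3 bears an amino group and is bonded to the ring oxygen. One bond is new: C3-N12 forms, across the ring. Every bond of the reactant is still there in the product, though three are drawn differently. C3-C5 drops to a single bond, C1-C5 rises to a double bond, and C1-N12 drops to a single bond. The product `C[C:1]1=[CH:5][C:3]2(N)O[N:12]12` is bicyclic. C1, C5, C3 and N12 make a four-membered ring, and C3, N12 and the oxygen make a three-membered ring; the two rings share the new bond. C3 now has four single bonds: to C5, to N12, to the oxygen and to the amino nitrogen.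

Where are the two alike, read off the drawings? Each starts as a ring compound with a methyl group and a heteroatom substituent on the ring, and each keeps all its atoms from one side of the arrow to the other. They part in much else. The diol is saturated and holds carbon, hydrogen and oxygen alone, while the isoxazole is unsaturated and holds two nitrogens. The first reaction opens a ring, and the second reaction turns one ring into two. On who moves among the named atoms, in the first reaction a hydrogen is among the atoms whose bonds form or break, in the second reaction none is; both start from one molecule and end as one.

Each barrier is counted from the minimum at the reactant end of the path; all stand at ωB97M-V/def2-TZVP on geometries from B3LYP-D3(BJ)/def2-SVP in the gas phase. Temperature 298.15 K; zero-point and thermal terms from a frequency calculation at B3LYP-D3(BJ)/def2-SVP. For the first reaction, in kcal/mol: 77.8 in electronic energy, 73.9 with zero-point energy, 74.0 as an enthalpy, 73.7 as a free energy (harmonic, 1 atm), 73.7 as a free energy (low modes after Grimme, 1 M). For the second reaction, in kcal/mol: 76.8 in electronic energy, 74.2 with zero-point energy, 74.2 as an enthalpy, 74.2 as a free energy (harmonic, 1 atm), 74.2 as a free energy (low modes after Grimme, 1 M). A move of the standard state from 1 atm to 1 M changes neither free-energy barrier: one species goes in and one saddle point comes out in each reaction. Apart from the standard state, the last step moves the first reaction's barrier by 0.0 and the second's by 0.0 kcal/mol: the low modes' treatment after Grimme.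

H7 goes from O7 to C11, and the diol has company to stand beside: among the 107 reactions from one molecule, where a hydrogen goes from oxygen to carbon, the zero-point step has a median of -4.3 and its first and last tenth at -5.5 and -3.0 kcal/mol: the first reaction's, -3.9 kcal/mol, lies between these two tenths. For the isoxazole, whose named atoms are three carbons and a nitrogen, -2.6 kcal/mol is the second reaction's zero-point step; the 5,257 reactions from one molecule with no hydrogen among the atoms whose bonds form or break have a median of -1.9, with the first tenth at -3.3 and the last at -0.8 kcal/mol: it lies between the two tenths. Side by side, ring opening and ring closure, zero-point energy shifts the first reaction's barrier by -3.9 and the second reaction's by -2.6 kcal/mol; 1.3 kcal/mol lies between the two steps, and the lower one is the first reaction's. Counted off the drawings, the diol has twelve carbon-hydrogen and two oxygen-hydrogen bonds, and the isoxazole has four carbon-hydrogen and two nitrogen-hydrogen bonds; above 2,500 cm-1 the first reaction has fourteen modes in the reactant and thirteen at the saddle point, the second six and six; in both the first count equals the number of bonds to hydrogen atoms. With O7-H7 among the bonds that break in the diol, of the two zero-point steps the modes above 2,500 cm-1 give -5.6 in the first reaction and -0.1 kcal/mol in the second, 5.5 kcal/mol apart, the lower in the first reaction; all other modes together give +1.7 in the first and -2.5 kcal/mol in the second. Hydrogen shift beside ring closure: the zero-point step is the lower where a hydrogen is among the atoms whose bonds form or break, as in 79 of 100 pairs of this kind. The modes above 2,500 cm-1 are the stretches of the bonds to hydrogen; in the first reaction the hydrogen whose bond breaks has no such stretch at the saddle point, and that stretch's zero-point energy comes off the barrier. Back to the opening question on the diol and the isoxazole: the two barriers lie within 1.0 kcal/mol of each other at both ends of the series, in electronic energy and in free energy (low modes after Grimme, 1 M).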